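`CC(C)O[C:5]1=[C:9](Cl)[C:2](=[O:1])[C:8](=[O:4])[O:3]1>>CC(C)O[C:5]([C:9](Cl)=[C:2]=[O:1])=[O:3].[C-:8]#[O+:4]`

`Fc1ccc([C:5]2=[C:9](Cl)[C:2](=[O:1])[C:8](=[O:4])[O:3]2)cc1>>[O+:4]#[C-:8].Fc1ccc([C:5](=[O:3])[C:9](Cl)=[C:2]=[O:1])cc1`

Each of the two reactions drawn here, read from left to right, is a loss of carbon monoxide from a furan-2,3-dione to an alpha-oxoketene.

The one change between the two structures is the group on C5: the isopropoxy member carries an isopropoxy group there, joined through its oxygen, and the 4-fluorophenyl member carries a 4-fluorophenyl ring, joined through a ring carbon. The rest of the drawing is shared. Each starting molecule is a five-membered ring made of C5, C9, C2, C8 and O3, with O3 as the only ring oxygen. C5 and C9 share the ring double bond, C9 bears a chlorine, and C2 and C8 are neighbouring carbonyl carbons, with O1 on C2 and O4 on C8.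

Two bonds break, O3-C8 and C8-C2, and no bond forms between atoms that were apart. C8 leaves with O4 as carbon monoxide, and C8-O4 rises to a triple bond. In the remaining chain, O3-C5 rises to a double bond, C9-C5 drops to a single bond and C2-C9 rises to a double bond. The changed group therefore stands on an atom that keeps both its neighbours, O3 and C9, and is next to O3, one end of the broken O3-C8. The other product is the ketene, with chlorine on C9 and the chain ending in C2 and O1. Its carbonyl at C5 and O3 is an isopropyl ester in the isopropoxy member and a 4-fluorophenyl ketone in the 4-fluorophenyl member.

One set of geometries, from the gas phase, serves both media; the barriers are told in electronic energy, all of them at B3LYP-D3(BJ)/def2-SVP; both members' barriers are counted from the reactant at its lowest located minimum; a gap is called only where it is larger than 1.0 kcal/mol.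

The barriers in the gas phase are 21.1 kcal/mol for the isopropoxy member and 35.4 kcal/mol for the 4-fluorophenyl member; the gap is 14.3 kcal/mol, and the lower barrier is the isopropoxy member's.

In a conductor-like polarizable continuum model of toluene the barrier is 23.3 kcal/mol for the isopropoxy member and 37.0 kcal/mol for the 4-fluorophenyl member: the isopropoxy member has the lower one, by 13.7 kcal/mol.

The barriers move by +2.2 kcal/mol for the isopropoxy member and by +1.6 kcal/mol for the 4-fluorophenyl member between the gas phase and the conductor-like model of toluene; the gap, the 4-fluorophenyl member's barrier less the isopropoxy member's, goes from +14.3 kcal/mol to +13.7 kcal/mol: a move of 0.6 kcal/mol.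

Across 345 counted pairs of 238 reactions in this class, a single barrier moves by a median of 1.6 kcal/mol, the gap of a pair by a median of 0.2 kcal/mol, signs left aside; eight of ten gaps keep within 0.5 kcal/mol; where the gap is called in the gas phase, in 196 pairs, the order holds in the conductor-like model of toluene in 185, turns in none and is too close to call in 11; this pair is among those counted.

For a further pair of this class, the estimate of the gap in the conductor-like model of toluene is the gap in the gas phase, to within 0.5 kcal/mol in eight cases of ten; the barriers themselves move at least twice as far: 1.6 kcal/mol in the median against 0.2 kcal/mol; these numbers leave aside how near the continuum model comes to the truth.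

Worked on this pair: a move of 0.6 kcal/mol, beyond the 0.5 kcal/mol that eight of ten keep; the pair's order holds: the isopropoxy member has the lower barrier in the gas phase and in the conductor-like model of toluene.

How often such an estimate holds was counted on some computed cases of the class; for further cases it may hold less often.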